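`c1(ccc2c(n(c(n2CC(C)(C)C)=O)C)n1)N1C[C@@H:3]2[N:1]([C:2]([c:5]3cncc[cH:7]3)=[O:6])[CH2:4][C@H]1CC2`

On the carbonyl side of the moving bond sit O6 and the pyridine ring, which joins C2 through its ring carbon C5. On the nitrogen side sit the bridgehead methine C3 and the methylene C4, both members of the cage that holds N1 in one of its bridges. The second nitrogen of that cage carries a pyridine fused to a cyclic urea, with a methyl group on one urea nitrogen and a neopentyl group on the other, and this whole unit lies remote from the bond in question. The molecule, drawn alike at start and end, is `c1(ccc2c(n(c(n2CC(C)(C)C)=O)C)n1)N1C[C@@H:3]2[N:1]([C:2]([c:5]3cncc[cH:7]3)=[O:6])[CH2:4][C@H]1CC2`. The moving part is C2-N1. What happens here is a turn about the carbon-nitrogen bond in a tertiary amide. C3 and C4 trade places: C3 is on the side of O6 in the form it leaves, C4 in the form it reaches. Both geometries and energies were obtained with a neural network potential named OrbMol v2.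

The forecaster began from the start, where O6 faced the busier bridgehead C3 and the aromatic ring lay beside the smaller methylene C4, and judged this the better rotamer, with the end form level or a little higher in energy. It reasoned that the ring, twisted out of the carbonyl plane by the cage, offered only modest overlap with the carbonyl, while its electron-poor character slightly strengthened the nitrogen's donation and argued for a taller barrier. Against that, it weighed the competition between the aryl group and the nitrogen for the same carbonyl, which pulled the barrier below that of simple alkyl amides. The cage, it reasoned, pinched the angle at N1, left the nitrogen somewhat pyramidal and weakened the starting amide, and the strain of the planar form lifted the starting energy further. With nothing around the isolated molecule to stabilise the polar planar form, it took the barrier down again. At the saddle it pictured the nitrogen lone pair perpendicular to the carbonyl system, N1 pyramidal and the bond losing its partial double character. It therefore settled on a moderate barrier and a stretch to almost a single-bond length.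

Counting starts at the first minimum, with gas-phase electronic energy. The turn costs a barrier of 14.3 kcal/mol. The barrier belongs to a single initial conformer. The guess of 13.0 kcal/mol for the barrier turned out 1.3 kcal/mol too low. End minus start comes to 0.1 kcal/mol, and the two count as level. The potential was fitted to ωB97M-V with def2-TZVPD.

What happens at the moving bond itself? In the form it leaves C2-N1 is 1.37 Å, at the saddle point 1.43 Å, in the form it reaches 1.36 Å. On the axis at the transition state the forecaster offered 1.44 Å, which is 0.01 Å too long. The angle sum at N1 reads about 335° at the saddle, against 354° in the form it leaves and 357° in the form it reaches. At the saddle point both groups on N1 lean toward O6, one on each face of the carbonyl plane. A pair of torsion angles follows the motion. At the saddle point the torsion angle O6-C2-N1-C4 comes to 64°; it is about 155° in the form it leaves and about 0° in the form it reaches. In the form it leaves the dihedral angle O6-C2-N1-C3 is about 5°, at the saddle point -62°, in the form it reaches about -160°. The carbonyl and its ring come next. C2-O6 measures 1.21 Å in the transition structure, against 1.22 Å in the form it leaves and 1.22 Å in the form it reaches. At the saddle point C2-C5 stands at 1.49 Å; it is 1.50 Å in the form it leaves and 1.50 Å in the form it reaches. The group joined through C2-C5 turns as well. The tilt about C2-C5, counted from flat, goes from about 45° in the form it leaves to about 0° in the transition state and to about 50° in the form it reaches. Just one of the two paths over the top was followed.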